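On seeing the structures, the forecaster thought of a four-centre exchange in which two acyl carbons leave neighbouring carbons and join each other. The reactant is `C[C:2](=O)[CH:7](C)[CH2:9][C:8](N)=O`, and the products are `C[CH:7]=[CH2:9]` and `C[C:2](=O)[C:8](N)=O`. Read off the drawings, C2 is the ketone carbonyl carbon and is bonded to C7, which also bears a methyl group. C8 is the amide carbonyl carbon and is bonded to the methylene carbon C9. Between reactant and products C7-C2 breaks, C9-C8 breaks, and C8-C2 forms. The C7-C9 bond rises to a double bond.

The forecaster reasoned that exchanging two carbon-carbon single bonds for one single and one pi bond within four centres would suffer from poor orbital overlap, so that the barrier should be very high. It thought that the low-lying empty orbitals of the acyl carbons might assist the migration, and it expected this to keep the barrier somewhat below that of a purely alkyl case. On the geometry, the forecaster argued that the more substituted C7 would stabilise developing radical character better, so that C7-C2 should be strongly stretched at the transition state. The forecaster assumed that two electrophilic carbonyl carbons would bond to each other reluctantly, so that the C8-C2 contact should be long there. From the energy cost it foresaw and from the advanced cleavage it pictured, the forecaster concluded that the transition state would be late.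

Bond orders (Wiberg, IAO basis) and IAO charges are ours, at B3LYP-D3(BJ)/def2-SVP on the geometries of the RGD1 data set. The saddle point and the energies are that set's own: electronic energies at B3LYP-D3/TZVP in the gas phase, each side as the set optimised it, each molecule on its own. The set assigned the saddle point to this reaction with a trained classifier, and it reports no path followed from it at a DFT level.

At the saddle point the reacting atoms C2, C7, C9 and C8 form a ring of four atoms. For the breaking bond on the ketone side, the optimised structure has C7-C2 measuring 1.75 Å at the transition state. On that distance, the forecast of 2.40 Å for C7-C2 was 0.65 Å too long. The new bond between the two carbonyl carbons appears as C8-C2 measuring 1.96 Å. The forecast of 2.20 Å for C8-C2 was 0.24 Å too long. The third distance of the ring belongs to the amide side, and the geometry shows C9-C8 measuring 2.25 Å. Set against the ketone side, C9-C8 at the transition state, 2.25 Å, is longer than C7-C2, 1.75 Å.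

The bond orders describe the same picture in another currency. They give C7-C2 with a bond order of 0.61 at the transition state and C9-C8 with a bond order of 0.22. For the forming bond and the alkene bond of the propene fragment, the analysis yields C8-C2 with a bond order of 0.45 and C7-C9 with a bond order of 1.22. Expressed as shares of each bond's change between reactant and products, C9-C8 has made 77% of its change in bond order, while C7-C2 has made 37% of its change in bond order. For the new bond, C8-C2 has made 50% of its change in bond order. Two comparisons can be stated for the saddle point: at the transition state, C9-C8 is further along than C7-C2, and at the transition state, C8-C2 is less advanced than C9-C8. The spread among the bonds is condensed into a synchronicity of 0.80 at the transition state. As an overall figure, the three forming and breaking bonds have made 55% of their change in bond order on average at the transition state. As to where the saddle point lies between the two sides, the blind forecast that the transition state would be late does not hold: the transition state is central.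

The energies come next. For the step as written, the data set has a reaction energy that comes to 25.4 kcal/mol. The back reaction, in which propene and the ketoamide combine, meets a reverse barrier above the separate products that comes to 58.1 kcal/mol. In the forward direction the calculation finds an 83.5 kcal/mol barrier above the reactant. Regarding this height, the blind forecast of 97.0 kcal/mol for the barrier was 13.5 kcal/mol too high.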